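At first sight the forecaster thought that a bare methylene carbanion end would make this step easy. I write the step down before going on: `CC/[CH:8]=[N+:2](\C)[CH2-:6].c1cc([C:3]#[CH:7])co1>>CC[C@@H:8]1[N:2](C)[CH2:6][C:3](c2ccoc2)=[CH:7]1`. The step drawn here, read from left to right, is a 1,3-dipolar cycloaddition of an azomethine ylide to an alkyne. Partner A is `[CH2-:6]/[N+:2](C)=[CH:8]/CC`, which bears N2, C6 and C8, and partner B is `[CH:7]#[C:3]c1ccoc1`, which bears C3 and C7.

I read the atoms first. N2 carries a methyl group and stands between C6 and C8. C8 carries the ethyl group. C6 is a bare methylene. C3 carries the furyl ring, and C7 carries a hydrogen. Two bonds must form, C8-C7 and C6-C3, so a five-membered ring closes.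

Now the forecaster's path. The forecaster reasoned that partner A had nothing to stabilize its carbanion end. It reasoned that partner A would therefore sit high in energy, and that its frontier orbitals would lie close to those of partner B, so the addition should be facile. The forecaster judged partner B an unexceptional dipolarophile. The forecaster expected C6 to be the more nucleophilic end and C3 the more electrophilic carbon. C6-C3 should therefore be the shorter forming bond. C8-C7 should be the longer one, with a secondary carbon at one end and a terminal alkyne carbon at the other. The forecaster thought the linear alkyne would have to bend, so both forming bonds should be slightly long. The forecaster argued that a very reactive partner A and a strongly exothermic step would give an early transition state. The forecaster assumed that the stabilization of the complex would have to be undone, and that this would add to the barrier.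

Now I open the calculation. I start with the geometry of the saddle point and take one forming bond at a time. The optimised structure has a C8-C7 distance of 2.50 Å at the transition state. The forecast of 2.45 Å for C8-C7 came out 0.05 Å too short, which counts as a hit. On to the second bond. The same structure has a C6-C3 distance of 2.68 Å. The forecast of 2.25 Å for C6-C3 came out 0.43 Å too short. I set the two side by side: C8-C7 at the transition state, 2.50 Å, is shorter than C6-C3, 2.68 Å. For scale, the finished ring has a C8-C7 distance of 1.52 Å at the product end of the path and a C6-C3 distance of 1.53 Å.

How far have the bonds come? By bond order is meant the Wiberg bond order in the IAO basis, by charge the IAO charge, at B3LYP-D3(BJ)/def2-SVP. The forming pair shows a bond order of 0.18 for C8-C7 at the transition state and a bond order of 0.14 for C6-C3. The older framework shows a bond order of 1.33 for C8-N2, a bond order of 1.36 for C6-N2 and a bond order of 2.63 for C7-C3. The two forming bonds have made 16% of their change in bond order on average. The blind forecast that the transition state would be early holds: the transition state is early.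

Next I check the electrons. Between the partners, the gap from the HOMO of partner A to the LUMO of partner B at B3LYP-D3(BJ)/def2-SVP, 3.4 eV, is smaller than the gap from the HOMO of partner B to the LUMO of partner A at B3LYP-D3(BJ)/def2-SVP, 6.4 eV. I follow the charge flow too. Partner A has given up 0.15 e of charge at the transition state, and partner B has taken up 0.15 e of charge at the transition state.

Now I need energies. The setting, unless another is named: electronic energy, ωB97M-V/def2-TZVP//B3LYP-D3(BJ)/def2-SVP, the gas phase, with a barrier measured from the complex of the two partners. I begin with the partners themselves: the electronic distortion energy of partner B at B3LYP-D3(BJ)/def2-SVP in the gas phase, 4.0 kcal/mol, is larger than that of partner A, 2.7 kcal/mol. Against that stands an electronic interaction energy of -10.8 kcal/mol between the two distorted partners at the transition state at B3LYP-D3(BJ)/def2-SVP in the gas phase. For the step as drawn, the calculation gives a -83.1 kcal/mol reaction energy at ωB97M-V/def2-TZVP//B3LYP-D3(BJ)/def2-SVP in the gas phase, in electronic energy, between the minima at the two ends of the path.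

One number remains. The step has a barrier of 3.0 kcal/mol at ωB97M-V/def2-TZVP//B3LYP-D3(BJ)/def2-SVP in the gas phase, in electronic energy, above the complex of the two partners. The blind forecast of 7.0 kcal/mol for the barrier in electronic energy above the complex of the two partners at ωB97M-V/def2-TZVP//B3LYP-D3(BJ)/def2-SVP in the gas phase came out 4.0 kcal/mol too high.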